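`C/[N:5]=[CH:7]/[N-:8][N+:2]#[C:6]c1ccc(Br)cc1`

A methyl group sits on N5 and a para-bromophenyl group sits on C6 in the step as drawn: `C/[N:5]=[CH:7]/[N-:8][N+:2]#[C:6]c1ccc(Br)cc1>>C[n:5]1[cH:7][n:8][n:2][c:6]1-c1ccc(Br)cc1`. As drawn, from left to right, this step is a ring closure of an N-imidoyl nitrile imine to a 4H-1,2,4-triazole.

What is the molecule on the left? It is an open chain of five atoms, with N5 and C6 at its two ends. N5 is double-bonded to C7, which bears one hydrogen. C7 is joined by a single bond to N8, which carries the formal negative charge. N8 is joined to N2, which carries the formal positive charge, and N2 is triply bonded to C6.

What is the molecule on the right? It is a five-membered ring of three nitrogen and two carbon atoms, with no formal charge on any atom.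

Which bonds are new, and which are gone? C6-N5 forms, and it is the one new bond, joining the two ends of the chain. No bond is gone. With the ring written in localised bonds, N8-C7 rises to a double bond and C7-N5 drops to a single bond. C6-N2, triple in the open chain, is double in the ring.

The two levels differ in how the energy is computed, not in the structures: the geometries are those of B3LYP-D3(BJ)/def2-SVP; the comparison is of electronic energies in the gas phase; reaction energies are differences between the reactant and the product, each at its lowest located minimum. From B3LYP-D3(BJ)/def2-SVP to ωB97M-V/def2-TZVP this step's reaction energy goes from -52.2 kcal/mol to -60.8 kcal/mol: a shift of -8.6 kcal/mol. Among the 65 steps counted for this class, the shift has a median of -7.5 kcal/mol, eight of ten from -8.4 kcal/mol to -6.3 kcal/mol; this step, one of those counted, lies under that span. Given a further step of the class, take 7.5 kcal/mol off the value at B3LYP-D3(BJ)/def2-SVP, and the result estimates that step's reaction energy at ωB97M-V/def2-TZVP, allowing 1.2 kcal/mol, that span's farthest reach from its median; the margin is on the shift between the two levels alone, not on how accurate either level is. On this step: -52.2 kcal/mol less 7.5 kcal/mol gives -59.7 kcal/mol; the value computed at ωB97M-V/def2-TZVP is -60.8 kcal/mol; the difference, 1.1 kcal/mol, is inside the margin; the rule aside, 8.6 kcal/mol separates the value at B3LYP-D3(BJ)/def2-SVP from the value at ωB97M-V/def2-TZVP; since the margin is the span's longer side, a step beyond the end nearer the median can still lie inside it.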